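`[H]/N=[C:5]1/[C:8](=C)[C:1](=O)[CH2:9]1`

I start with the ring. Four carbons make it up: C5, C8, C1 and C9. Here is the molecule with its labels, `[H]/N=[C:5]1/[C:8](=C)[C:1](=O)[CH2:9]1`. C5 carries the imine nitrogen outside the ring. C8 carries a methylene group outside the ring. C1 carries the carbonyl oxygen. C9 is the ring methylene, and it joins C5 to C1.

Now the products. One is `N=[C:5]=[CH2:9]`, which keeps C5 and C9. The other is `C=[C:8]=[C:1]=O`, which keeps C8 and C1. I read off what has to happen. C9-C1 breaks. C5-C8 breaks. These two bonds lie opposite each other in the ring. The other two ring bonds stay and hold each fragment in one piece. C9-C5 rises to a double bond. C1-C8 rises to a double bond as well. All four changes happen inside the four-membered ring, and the reacting atoms form that same ring of four at the transition state.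

What is open? I write the questions down. Do the two breaking bonds go together or one after the other? Where on the path does the transition state lie? How high is the barrier?

I need conventions before any number. On words: by bond order is meant the Wiberg bond order in the IAO basis, by charge the IAO charge. On energies: what follows is electronic energy at B3LYP-D3(BJ)/def2-SVP in the gas phase wherever nothing else is named, with each barrier counted from the minimum at the reactant end of the path.

I go to the reactant end of the path and look at the two bonds that have to break. The calculation gives a point there: 2% into the stretch of the path in which the bonds change, the electronic energy at B3LYP-D3(BJ)/def2-SVP in the gas phase stands at 23.4 kcal/mol above the minimum at the reactant end of the path; C9-C1 is 1.54 Å long (bond order 0.92), C5-C8 is 1.66 Å long (0.91).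

I commit to watching the same pair of bonds all the way. The thing to look at next is the top of the path. How long is each bond there, and what bond order does each one keep?

For the location the calculation says that the transition state lies at 63% of the stretch of the path in which the bonds change. I put the same two bonds side by side at that place, where the calculation finds that 63% into the stretch of the path in which the bonds change, the electronic energy at B3LYP-D3(BJ)/def2-SVP in the gas phase stands at 66.9 kcal/mol above the minimum at the reactant end of the path; C9-C1 is 1.74 Å long (bond order 0.63), C5-C8 is 2.62 Å long (0.16).

Now the sequence question, which I left open above. The answer from the calculation is that along the path C5-C8 changes before C9-C1.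

One more thing about the shape of the journey. Is there any stop on the way? According to the calculation, the path has a single stage.

That leaves the height. The calculation gives a barrier of 66.9 kcal/mol in electronic energy above the minimum at the reactant end of the path at B3LYP-D3(BJ)/def2-SVP in the gas phase. A second level on the same geometry gives a barrier of 70.5 kcal/mol in electronic energy above the minimum at the reactant end of the path at ωB97M-V/def2-TZVP//B3LYP-D3(BJ)/def2-SVP in the gas phase.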